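How close did the blind forecast for this step come, item by item?

Begin with what the forecaster could see: the two structures, the bonds that change, the level and the medium. Any number from the calculation stayed out of its sight. The reaction as drawn is `C1CC1[NH2+:3][BH3-:6].C1C[C:1](=[O:9])CCO1>>C1CC1[NH:3][BH2:6].C1C[CH:1]([OH:9])CCO1`. As drawn, from left to right, this step is a transfer of two hydrogens from an amine borane to a carbonyl group. Partner A is `[BH3-:6][NH2+:3]C1CC1`, which bears N3, H3, B6 and H6, and partner B is `[O:9]=[C:1]1CCOCC1`, which bears C1 and O9.

Read the drawing first. A cyclopropyl group stands on N3, which also carries H3 and is bonded to B6, and B6 carries H6. The ketone is a six-membered ring with an ether oxygen in it. Four bonds are drawn as changing: H3-O9 and H6-C1 form, while H3-N3 and B6-H6 break.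

The forecaster thought the cyclopropyl group would make H3 a bit more acidic and the hydride on boron a bit less nucleophilic, with the two effects offsetting. The ketone was thought to be an ordinary cyclic ketone, moderately electrophilic. The forecaster concluded that the barrier should lie in the range typical of uncatalysed amine-borane reductions of simple ketones. It reasoned that the hydride transfer should run ahead of the proton transfer. The forecaster assumed O9 would become basic enough to pull H3 only once negative charge had built on it. H3 was expected to stay essentially on N3 at the transition state, with H3-N3 slightly stretched and H3-O9 still long. The forecaster concluded that the overall position should be central, once the two coordinates were averaged.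

Now the calculation, starting with the height of the climb. Unless the sentence names something else, read every energy as electronic energy at ωB97M-V/def2-TZVP on geometries from B3LYP-D3(BJ)/def2-SVP in the gas phase and every barrier as measured from the complex of the two partners. The calculation gives a barrier of 16.4 kcal/mol at ωB97M-V/def2-TZVP//B3LYP-D3(BJ)/def2-SVP in the gas phase, in electronic energy, above the complex of the two partners. The blind forecast of 24.0 kcal/mol for the barrier in electronic energy above the complex of the two partners at ωB97M-V/def2-TZVP//B3LYP-D3(BJ)/def2-SVP in the gas phase turned out 7.6 kcal/mol too high. For the step as a whole there is a reaction energy of -13.5 kcal/mol at ωB97M-V/def2-TZVP//B3LYP-D3(BJ)/def2-SVP in the gas phase, in electronic energy, between the minima at the two ends of the path.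

What goes into that climb? The electronic distortion energy of partner A at B3LYP-D3(BJ)/def2-SVP in the gas phase, 18.0 kcal/mol, is larger than that of partner B, 16.4 kcal/mol. Against this cost stands an electronic interaction energy of -35.2 kcal/mol between the two distorted partners at the transition state at B3LYP-D3(BJ)/def2-SVP in the gas phase. The saddle point has a single imaginary frequency of 657i cm-1, and the path runs in one stage.

Take H3 next, the atom that starts on N3. The optimised structures show an H3-N3 distance of 1.03 Å at the reactant end of the path, and then an H3-N3 distance of 1.13 Å at the transition state. The forecast of 1.08 Å for H3-N3 turned out 0.05 Å too short, which counts as a hit. Its new partner is O9, where the path ends with an H3-O9 distance of 0.97 Å at the product end of the path, and the saddle point has an H3-O9 distance of 1.39 Å at the transition state. The forecast of 1.75 Å for H3-O9 turned out 0.36 Å too long.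

What remains is the look of the transition state. By bond order is meant the Wiberg bond order in the IAO basis, by charge the IAO charge, at B3LYP-D3(BJ)/def2-SVP. For H3, H3-O9 has covered 28% of the way to its product bond order at the transition state, and H3-N3 has covered 27% of the way to its product bond order. For H6, H6-C1 has covered 43% of the way to its product bond order, and B6-H6 has covered 46% of the way to its product bond order. On average the four forming and breaking bonds stand at 36% of their change in bond order. The blind forecast that the transition state would be central does not hold: the transition state is early.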